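`CO[CH:3]=[C:2]=O.BrC=[C:5]=[O:1]`

The methoxy group sits on C3, the terminal carbon of the ketene `CO[CH:3]=[C:2]=O`, and C3 is joined by a double bond to C2, the central carbon of that ketene. In the second ketene, `[O:1]=[C:5]=CBr`, the bromine atom sits on the terminal carbon. That carbon is joined by a double bond to C5, the central carbon, which in turn carries the oxygen O1. The product `CO[C@H:3]1[C:2](=O)[O:1]/[C:5]1=C\Br` holds a four-membered ring. Its ring atoms are C3, C2, O1 and C5. C3 keeps the methoxy group, C2 keeps its carbonyl oxygen, and C5 carries an exocyclic double bond to the carbon that bears the bromine. Two bonds form, C3-C5 and C2-O1. C3-C2 drops to a single bond, and C5-O1 drops to a single bond.

The step drawn here, read from left to right, is a [2+2] cycloaddition of two ketenes to a 4-alkylidene beta-lactone (the diketene type).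

From these structures the forecaster mistakenly credited the methoxy group with making C3 a nucleophilic carbon; that character comes from the ketene's carbonyl oxygen, while the methoxy group donates toward C2. The bromine should make C5 a better electrophile. The forecaster reasoned that C3 would attack C5 as the opening move. That attack should build up negative charge on O1. Positive charge should gather on C2, and the forecaster mistakenly thought that the methoxy group would stabilize it, though the attack makes C3 saturated and cuts off that group's conjugation with C2. The forecaster expected O1 to swing onto C2 only afterwards, so C3-C5 should change before C2-O1. The forecaster pictured a path that would run in two stages with a hidden zwitterion. The forecaster reasoned that the C2-O1 distance would stay long at the transition state, and it expected that state to be central. The forecaster concluded that the barrier should lie below that of the dimerization of unsubstituted ketene.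

The calculation now takes over. Unless something else is named, an energy here is an electronic energy at B3LYP-D3(BJ)/def2-SVP in the gas phase, and a barrier is counted from the complex of the two partners. Throughout, by bond order is meant the Wiberg bond order in the IAO basis.

What does the calculation show for the two pairs of atoms that have to meet, C3 with C5 and C2 with O1? At 2% of the stretch of the path in which the bonds change the electronic energy at B3LYP-D3(BJ)/def2-SVP in the gas phase is 5.9 kcal/mol above the complex of the two partners, with C3-C5 at 2.46 Å (bond order 0.09), C2-O1 at 2.77 Å (0.02).

Where along this stretch does the energy reach its summit? The transition state lies at 33% of the stretch of the path in which the bonds change. On that position, the blind forecast that the transition state would be central does not hold: judged by how far the bond changes have come, the transition state is early.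

How high is this summit? The transition state carries a barrier in electronic energy above the complex of the two partners at B3LYP-D3(BJ)/def2-SVP in the gas phase that comes to 13.0 kcal/mol. Beside it stands a barrier in electronic energy above the complex of the two partners at ωB97M-V/def2-TZVP//B3LYP-D3(BJ)/def2-SVP in the gas phase that comes to 13.1 kcal/mol. The blind forecast of 18.0 kcal/mol for the barrier in electronic energy above the complex of the two partners at B3LYP-D3(BJ)/def2-SVP in the gas phase was 5.0 kcal/mol too high.

Which of the two new bonds has moved further at the summit? C3-C5 is further along than C2-O1 at the transition state. The same question can be put to the whole stretch, by asking where each bond reaches its midpoint. C3-C5 is half changed at 37% of the stretch of the path in which the bonds change, and C2-O1 is half changed at 68% of that stretch. As for the sequence of the two bonds, the blind forecast that C3-C5 would change before C2-O1 along the path holds: along the path C2-O1 lags behind C3-C5. The forecast that the path would run in two stages does not hold: the path has a single stage.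

The next place to look is beyond the summit, at the same two pairs of atoms and at the energy that goes with them. At 50% of the stretch of the path in which the bonds change the electronic energy at B3LYP-D3(BJ)/def2-SVP in the gas phase is 6.6 kcal/mol above the complex of the two partners, with C3-C5 at 1.68 Å (bond order 0.71), C2-O1 at 2.23 Å (0.28). At 50% of that stretch the path is not yet at its end: the energy there lies 42.1 kcal/mol above the minimum at the product end of the path. The calculation gives a reaction energy of -35.5 kcal/mol in electronic energy between the minima at the two ends of the path at B3LYP-D3(BJ)/def2-SVP in the gas phase.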